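Start with what is drawn. The methyl member is this reaction: `CC(C)[C:9]#[N+:8][O-:7].C[C:2]#[CH:3]>>CC(C)[c:9]1[n:8][o:7][cH:3][c:2]1C`. The nitrile oxide `CC(C)[C:9]#[N+:8][O-:7]` carries an isopropyl group on C9, and its oxygen O7 is the other reacting end. The alkyne `[CH:3]#[C:2]C` has a methyl group on C2 and a hydrogen on C3. The trifluoromethyl member keeps the same nitrile oxide and takes the alkyne `[CH:3]#[C:2]C(F)(F)F` instead, giving `CC(C)[c:9]1[n:8][o:7][cH:3][c:2]1C(F)(F)F` in place of `C[c:2]1[cH:3][o:7][n:8][c:9]1C(C)C`. Two bonds form, C9-C2 and O7-C3. The product is a five-membered ring. The one change sits directly on C2, an atom that gains a bond. The new C9-C2 bond puts the changed group on the ring carbon next to the one with the isopropyl group.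

The forecaster reasoned that the trifluoromethyl group would strongly lower the empty orbital of the alkyne. The forecaster reasoned that this would strengthen the interaction with the filled orbital of the nitrile oxide in the transition state. The methyl group would do the opposite and make the alkyne a weaker acceptor. The forecaster thought that the trifluoromethyl group would give back part of that gain next to the isopropyl group. The forecaster concluded that the trifluoromethyl member should have the lower barrier, and that the gap should be what remained of that gain.

Here the level is ωB97M-V/def2-TZVP//B3LYP-D3(BJ)/def2-SVP in the gas phase, energies are told in electronic energy and a barrier is measured from the separated molecules, save where something else is named. The blind forecast that the trifluoromethyl member would have the lower barrier holds: the barrier in electronic energy above the separated molecules at ωB97M-V/def2-TZVP//B3LYP-D3(BJ)/def2-SVP in the gas phase for the methyl member, 17.1 kcal/mol, is higher than that for the trifluoromethyl member, 9.5 kcal/mol. For the size of the gap, the blind forecast of 3.0 kcal/mol for the gap by which the trifluoromethyl member would lie below the other, both barriers taken in electronic energy above the separated molecules at ωB97M-V/def2-TZVP//B3LYP-D3(BJ)/def2-SVP in the gas phase, came out 4.6 kcal/mol too small. The barrier in electronic energy above the separated molecules at ωB97M-V/def2-TZVP//B3LYP-D3(BJ)/def2-SVP in the gas phase of the methyl member lies 7.6 kcal/mol above that of the trifluoromethyl member. The barrier in electronic energy above the separated molecules at B3LYP-D3(BJ)/def2-SVP in the gas phase for the trifluoromethyl member, 4.7 kcal/mol, is lower than that for the methyl member, 12.7 kcal/mol.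

Now to the transition state of each member, with one note on terms: the bond orders are of Wiberg's kind, in the IAO basis and the charges are IAO charges, at B3LYP-D3(BJ)/def2-SVP. The transition state is early in both members. The changed group stands on C2. The bond to look at is C9-C2, beside its partner O7-C3. C9-C2 and O7-C3 are about equally far along at the transition state of the methyl member, and C9-C2 and O7-C3 are about equally far along at the transition state of the trifluoromethyl member. The two members are about the same in the mean share of their change in bond order that the two forming bonds have made and the charge on O7, all at the transition state. For the evenness of the two forming bonds, the synchronicity at the transition state of the methyl member, 0.91, is smaller than that at the transition state of the trifluoromethyl member, 0.98. The step ends in the ring in both cases, and there the reaction energy in electronic energy between the separate, relaxed molecules of the two sides at ωB97M-V/def2-TZVP//B3LYP-D3(BJ)/def2-SVP in the gas phase for the methyl member, -81.2 kcal/mol, is higher than that for the trifluoromethyl member, -89.6 kcal/mol.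

The charges on the alkyne carbons come next. On C2, the atom bearing the group, the charge on C2 at the transition state of the trifluoromethyl member, -0.15 e, is more negative than that at the transition state of the methyl member, -0.06 e. At the end that carries the hydrogen, the charge on C3 at the transition state of the trifluoromethyl member, -0.11 e, is more positive than that at the transition state of the methyl member, -0.19 e. Does the charge on C3 go along with the barrier in this pair?

In this pair the lower barrier in electronic energy above the separated molecules at ωB97M-V/def2-TZVP//B3LYP-D3(BJ)/def2-SVP in the gas phase goes with the less negative charge on C3 at the transition state.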